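What changes, bond by bond, between the two sides of this step?

Start with the groups in the drawing, `C1CC1[C:6]([CH:2]=[CH2:5])=[CH2:7].N#C[C:1]#[C:3]C#N>>N#C[C:1]1=[C:3](C#N)[CH2:7][C:6](C2CC2)=[CH:2][CH2:5]1`: each alkyne carbon, C1 and C3, carries a cyano group, and C6 of the diene carries a cyclopropyl group, right next to the methylene end C7. As drawn, from left to right, this step is a Diels-Alder reaction with an alkyne as the dienophile. On the left stand two molecules. One is an open chain of four carbons, C7, C6, C2 and C5, with double bonds C6-C7 and C2-C5; C2 bears one hydrogen, and C5 is the other methylene end. The other molecule is the alkyne, with the triple bond C1-C3 between its two cyano groups. On the right stands one molecule, a six-membered ring of C1, C3, C7, C6, C2 and C5. Two new bonds form: C5-C1 joins one methylene end to one alkyne carbon, and C7-C3 joins the other methylene end to the other alkyne carbon. C6-C7 drops to a single bond, and C2-C5 drops to a single bond. C2-C6, single on the left, rises to a double bond. C1-C3 is a double bond on the right. The ring's two double bonds stand apart, with C5 between them on one side and C7 on the other.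

Both levels are run on one set of geometries, from B3LYP-D3(BJ)/def2-SVP; all energies are electronic energies in the gas phase; a reaction energy is the difference between the separate, relaxed molecules of the two sides. This step's reaction energy reads -68.9 kcal/mol at B3LYP-D3(BJ)/def2-SVP and -63.6 kcal/mol at B3LYP-D3(BJ)/def2-TZVP, a shift of +5.3 kcal/mol. Within the class, over 121 counted steps, the median shift is +5.7 kcal/mol and eight of ten fall between +4.9 kcal/mol and +8.3 kcal/mol; among those counted, this step lies inside that span. On a further step of the class, the class's rule gives its reaction energy at B3LYP-D3(BJ)/def2-TZVP as the one at B3LYP-D3(BJ)/def2-SVP plus 5.7 kcal/mol, usually to within 2.6 kcal/mol, that span's farthest reach from its median; that margin is on the change of level alone. This step by the rule: -68.9 kcal/mol plus 5.7 kcal/mol comes to -63.2 kcal/mol; the calculation at B3LYP-D3(BJ)/def2-TZVP has -63.6 kcal/mol; 0.4 kcal/mol apart, inside the margin.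

How often such an estimate holds was counted on some computed cases of the class; for further cases it may hold less often.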